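`O=[C:1]=[CH:8]Br.COc1ccccc1[CH:7]=[O:5]>>COc1ccccc1[C@H:7]1[C@@H:8](Br)[C:1](=O)[O:5]1`

`C[CH:8]=[C:1]=O.COc1ccccc1[CH:7]=[O:5]>>COc1ccccc1[C@@H:7]1[C@H:8](C)[C:1](=O)[O:5]1`

Read from left to right, both reactions drawn here are of one class: each is a [2+2] cycloaddition of a ketene with a carbonyl compound to a beta-lactone.

The single change between the two structures is the group on C8: the bromo member has a bromine atom there, and the methyl member has a methyl group. That group sits directly on a reacting atom. C8 is the end carbon of the ketene, doubly bonded to C1, and it also carries one hydrogen. C1 is doubly bonded to its own oxygen. The partner in both members is the same aromatic aldehyde, with a methoxy group on the ring carbon next to the one that bears the aldehyde. Its carbonyl carbon is C7, doubly bonded to O5. In both reactions two bonds form: C8-C7 and C1-O5. No bond is drawn as breaking outright. C8-C1 drops to a single bond, and so does C7-O5. Each product is a four-membered ring of C7, C8, C1 and O5, with C1 keeping its carbonyl oxygen outside the ring. C7 carries the methoxyphenyl ring and one hydrogen. C8 carries one hydrogen and the bromine atom of the bromo member or the methyl group of the methyl member.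

A barrier means, for both members, the height above the separated molecules; the geometries come from the gas phase for both media; no lower barrier is named where the two lie within 1.0 kcal/mol; all barriers here are electronic energies from one level, B3LYP-D3(BJ)/def2-SVP.

In the gas phase the barrier is 11.8 kcal/mol for the bromo member and 16.9 kcal/mol for the methyl member; between the two lies a gap of 5.1 kcal/mol, the bromo member being the lower.

The barriers in a conductor-like polarizable continuum model of acetonitrile are 11.2 kcal/mol for the bromo member and 16.8 kcal/mol for the methyl member; the bromo member's is the lower by 5.6 kcal/mol.

The bromo member's barrier moves by -0.6 kcal/mol from the gas phase to the conductor-like model of acetonitrile, the methyl member's by -0.1 kcal/mol: the gap (the methyl member's barrier less the bromo member's) goes from +5.1 kcal/mol to +5.6 kcal/mol and so moves by 0.5 kcal/mol.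

Taking the counted pairs of the class together, 455 pairs of 355 reactions, the same change of medium moves a barrier by 0.9 kcal/mol in the median and a pair's gap by 0.7 kcal/mol, sizes without sign; eight of ten gaps move by 1.5 kcal/mol or less; 332 of the pairs have a gap that is called in the gas phase: in the conductor-like model of acetonitrile the order is kept in 306 of these, turned round in 5 and too close to call in 21; the count takes in this pair too.

As for a further pair of this class, what the gap is in the gas phase serves as the estimate in the conductor-like model of acetonitrile, and eight of ten stay within 1.5 kcal/mol of that; the barriers themselves move somewhat further: 0.9 kcal/mol in the median against 0.7 kcal/mol, less than twice as far; these numbers are on the change of medium alone, not on how true the continuum model is.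

Worked on this pair: a move of 0.5 kcal/mol, within the allowance of 1.5 kcal/mol; the order of the two holds, with the bromo member the lower in the gas phase as in the conductor-like model of acetonitrile.

How often such an estimate holds was counted on some computed cases of the class; for further cases it may hold less often.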